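Start with what the forecaster could see, and what it could not. It had the two drawn reactants, the drawn product, and the list of bonds that change. It had no energy, no length and no bond order from any calculation.

Look at the structures yourself. Partner A is `[H][H]`, which bears Ha and Hb, and partner B is `[H]/[N:2]=[CH:7]/[C:4]1(C)C[CH:1]1C`, which bears C1, N2, C4 and C7. In partner B a three-membered ring carries a methyl group on C1 and a methyl group on C4, and C4 also bears the imine carbon C7, which is doubly bonded to N2. The product is the open chain `C[CH2:1]C/[C:4](C)=[CH:7]/[NH2:2]`. What has to happen? C1-Hb forms and N2-Ha forms. Ha-Hb breaks and C1-C4 breaks. In the drawing N2-C7 drops to a single bond and C4-C7 rises to a double bond. Count the reacting atoms round and you have a ring of six at the transition state.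

Now the reasoning from the structures alone. The forecaster reasoned that splitting the hydrogen molecule in a cyclic way should be costly, since its bond is strong and nonpolar. It thought that two things should ease the cost. The forecaster argued that the opening of the small ring would pay energy back along the way. It reasoned further that nitrogen would take up its hydrogen readily, and that the methyl groups should steady whatever character develops on C1 and C4. From this the forecaster inferred a barrier somewhat under the one it would assign to hydrogen adding across a plain diene. On geometry, the forecaster reasoned that the hydrogen molecule's bond should be stretched clearly past its resting length at the saddle point. It expected the ring bond to be extended beyond a normal single bond and yet to be still unsevered. The forecaster judged that the transition state would be central.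

What does the calculation find? Take the geometry before anything else. The hydrogen molecule begins with Ha-Hb at 0.76 Å at the reactant end of the path, and the saddle point has Ha-Hb at 0.96 Å at the transition state. On that length, the forecast of 1.05 Å for Ha-Hb came out 0.09 Å too long, which counts as a hit. Turn next to the ring bond. The optimised structures have C1-C4 at 1.53 Å at the reactant end of the path and then C1-C4 at 2.08 Å at the transition state. The forecast of 2.05 Å for C1-C4 came out 0.03 Å too short, which counts as a hit. The two new bonds to hydrogen stand at C1-Hb at 1.63 Å and N2-Ha at 1.49 Å.

How far has each bond come? A word on the measure: the charges are IAO charges and the bond orders are of Wiberg's kind, in the IAO basis, at B3LYP-D3(BJ)/def2-SVP. For the two breaking bonds, Ha-Hb stands at 47% of its change in bond order at the transition state, and C1-C4 stands at 61% of its change in bond order. For the two forming ones, at the transition state, N2-Ha and C1-Hb are about equally far along. Over all four, on average the four forming and breaking bonds stand at 46% of their change in bond order at the transition state. Where on the path does that place the saddle point? The blind forecast that the transition state would be central holds: this is a central transition state.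

That leaves the height. You need the convention before any energy: barriers are counted from the separated molecules; unless something else is named they are given in electronic energy, in the gas phase, at M06-2X/def2-TZVP//B3LYP-D3(BJ)/def2-SVP. You can split the climb between the two molecules, and there the electronic distortion energy of partner A at B3LYP-D3(BJ)/def2-SVP in the gas phase, 11.2 kcal/mol, is smaller than that of partner B, 51.9 kcal/mol. Against this cost stands an electronic interaction energy of -9.6 kcal/mol between the two distorted partners at the transition state at B3LYP-D3(BJ)/def2-SVP in the gas phase. And the barrier itself? The computed climb is a barrier of 64.7 kcal/mol in electronic energy above the separated molecules at M06-2X/def2-TZVP//B3LYP-D3(BJ)/def2-SVP in the gas phase. As to the height, the blind forecast of 38.0 kcal/mol for the barrier in electronic energy above the separated molecules at M06-2X/def2-TZVP//B3LYP-D3(BJ)/def2-SVP in the gas phase came out 26.7 kcal/mol too low.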